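`COC(=O)c1ccc([C@H:3]([CH3:5])[O:7][C:6](C)=[O:9])cc1>>COC(=O)c1ccc([CH:3]=[CH2:5])cc1.C[C:6](=[O:7])[OH:9]`

`C[C:6](=[O:9])[O:7][C@H:3](C(F)(F)F)[CH3:5]>>C[C:6]([OH:9])=[O:7].FC(F)(F)[CH:3]=[CH2:5]`

The two reactions drawn here belong to one class: read from left to right, each is an ester pyrolysis (syn elimination of an acid from a carboxylic or carbonic ester).

What stays the same in the 4-(methoxycarbonyl)phenyl member and the trifluoromethyl member is the working end of the molecule: an acetate ester of a secondary alcohol. C3 is the carbon that carries the ester oxygen O7, and it also bears one hydrogen and a methyl group, whose carbon is C5. O7 is joined to the acyl carbon C6, which bears the acetate's own methyl group and the carbonyl oxygen O9. H5 is one of the hydrogens on C5.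

In both reactions the H5-O9 bond forms, and the H5-C5 and C3-O7 bonds break. In the same step C5-C3 rises to a double bond, O7-C6 rises to a double bond, and C6-O9 drops to a single bond. At the transition state the reacting atoms H5, C5, C3, O7, C6 and O9 form a ring of six atoms.

The one group that is changed sits directly on C3, an atom that gives up its bond to O7 and takes on the double bond to C5. In the 4-(methoxycarbonyl)phenyl member it is a benzene ring with a methyl ester para to C3; in the trifluoromethyl member it is a carbon bearing three fluorines.

Each reaction gives acetic acid, with the former H5 now on O9, and an alkene. The 4-(methoxycarbonyl)phenyl member gives the styrene with the methyl ester on its ring, and the trifluoromethyl member gives trifluoropropene.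

A gap is called only where it is larger than 1.0 kcal/mol; the barriers are given in electronic energy, all of them at B3LYP-D3(BJ)/def2-SVP; a barrier means, for both members, the height above the reactant at its lowest located minimum; one set of geometries, from the gas phase, serves both media.

In the gas phase the calculation gives 43.9 kcal/mol for the 4-(methoxycarbonyl)phenyl member and 50.8 kcal/mol for the trifluoromethyl member, a gap of 6.9 kcal/mol with the 4-(methoxycarbonyl)phenyl member as the lower.

For the 4-(methoxycarbonyl)phenyl member the barrier in a conductor-like polarizable continuum model of acetonitrile is 43.3 kcal/mol, for the trifluoromethyl member it is 51.1 kcal/mol; between the two lies a gap of 7.8 kcal/mol, the 4-(methoxycarbonyl)phenyl member being the lower.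

Between the gas phase and the conductor-like model of acetonitrile the two barriers move by -0.6 kcal/mol (the 4-(methoxycarbonyl)phenyl member) and +0.3 kcal/mol (the trifluoromethyl member); the gap between the two, counted as the trifluoromethyl member's barrier less the 4-(methoxycarbonyl)phenyl member's, changes from +6.9 kcal/mol to +7.8 kcal/mol, by 0.9 kcal/mol.

Taking the counted pairs of the class together, 195 pairs of 216 reactions, 0.6 kcal/mol is the median size of a barrier's move and 0.6 kcal/mol that of a gap's; eight of ten gaps move by 1.4 kcal/mol or less; among the 136 pairs with a called gap in the gas phase the order is the same in the conductor-like model of acetonitrile for 129, the other way round for none and too close to call for 7; this pair is one of those counted.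

With a further pair of the class in view, the gap in the conductor-like model of acetonitrile is usually found within 1.4 kcal/mol of the gap in the gas phase; the barriers themselves move no further in this class: 0.6 kcal/mol in the median against 0.6 kcal/mol; what is counted is what the change of medium does to a pair's gap, not the error of the continuum model.

Here the gap moves by 0.9 kcal/mol, which is within the allowance of 1.4 kcal/mol; the 4-(methoxycarbonyl)phenyl member has the lower barrier in the gas phase and in the conductor-like model of acetonitrile alike: the order holds.

How often such an estimate holds was counted on some computed cases of the class; for further cases it may hold less often.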